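Which bonds have to be made and broken, and between which named atoms, in the step `CN1[CH2:7][C:2](c2ccc(Br)cc2)=[C:6](C)[CH2:9]1>>Cn1[cH:7][c:2](-c2ccc(Br)cc2)[c:6](C)[cH:9]1.[H][H]`? The step drawn here, read from left to right, is a loss of dihydrogen from a five-membered ring (a 1,4-elimination across the ring). One bond forms, H7-H9, between two hydrogens that start on different carbons. Two bonds break: H7-C7 and C9-H9.

The reactant is a ring of one nitrogen and four carbons, read round the ring as nitrogen, C7, C2, C6, C9. The nitrogen carries a methyl group and is bonded to both C7 and C9. C7 and C9 are methylene carbons: C7 bears H7 and a second hydrogen, and C9 bears H9 and a second hydrogen. Between them stands the one double bond of the ring as drawn, C2-C6. C2 bears a phenyl ring with a bromine para to the point of attachment, and C6 bears a methyl group, so neither doubly bonded carbon carries a hydrogen. H7 and H9 therefore stand at the two ends of the carbon chain C7, C2, C6, C9, whose end carbons are joined to each other through the nitrogen alone.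

Three further bonds change in the same step. C2-C6 drops to a single bond. C7-C2 rises to a double bond. C6-C9 rises to a double bond. The two ring bonds to nitrogen are drawn single on both sides, and the bonds to the bromophenyl group and to both methyl groups stay as drawn.

The product `C[c:6]1[cH:9]n(C)[cH:7][c:2]1-c1ccc(Br)cc1` is a pyrrole, and C7 and C9 each now bear one hydrogen. H7 and H9 leave as `[H][H]`.

Both barriers count from the reactant at its lowest located minimum, at B3LYP-D3(BJ)/def2-SVP, with geometries and harmonic frequencies of that level, as an ideal gas at 298.15 K and 1 atm; in this class one molecule passes through the saddle point. From electronic to Gibbs free energy a barrier adds three changes: zero-point energy, thermal enthalpy, and entropy times minus the temperature. 45.6 kcal/mol in electronic energy, 41.4 kcal/mol in free energy: a correction of -4.2 kcal/mol. 159 reactions of the class are counted: their median correction is -4.1 kcal/mol, and four of five run from -4.8 kcal/mol to -3.7 kcal/mol; here it lies inside that range. For a further reaction of the class: its electronic barrier less 4.1 kcal/mol, margin 0.7 kcal/mol: enough in at least four of five counted reactions. What the median correction gives here, 41.5 kcal/mol, misses the computed 41.4 kcal/mol by 0.1 kcal/mol: inside the margin.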